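`[Pd:6](<-[P:4](C(C)(C)C)(C(C)(C)C)C)([Cl:1])[C@@H:2](C(OC)=O)[CH2:3]c1c(cccc1)OCC(c1c(cc(cc1)OC)OC)=O`

Start with the organic partner: a chain of two carbons held on Pd6 through C2, with a methyl ester on C2 and an aryl ring on C3. Beside its point of attachment, that ring carries an oxygen leading through a methylene and a ketone to a second ring with two methoxy groups. Here is the step. `[Pd:6](<-[P:4](C(C)(C)C)(C(C)(C)C)C)([Cl:1])[C@@H:2](C(OC)=O)[CH2:3]c1c(cccc1)OCC(c1c(cc(cc1)OC)OC)=O>>[PdH:6]<-1(<-[P:4](C)(C(C)(C)C)C(C)(C)C)([Cl:1])<-[CH:2](=[CH:3]1c1ccccc1OCC(=O)c1ccc(cc1OC)OC)C(=O)OC` The step is a beta-hydride elimination at palladium. Arrows in the drawing mark atoms through which ligands lend electrons to the metal, and neighbouring carbons with arrows are held side-on as one unit. OrbMol v2 (a neural network potential) gave both geometries and energies. What sits on the metal? The ligands on Pd6 at the start include di-tert-butylmethylphosphine and chloride. At the start H3 and C3 are held by Pd6 in an agostic contact that is not drawn. In the drawing Pd6-H3 forms while C3-H3 breaks; C3 joins Pd6 as part of the bound alkene. At the start C2 stands across Pd6 from P4, at the end the former H3 from Cl1, and no rearranged form was examined. Only this step of the cycle was calculated. At the end the two groups on the bound alkene stand on opposite sides of the double bond.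

A forecaster saw the kind of step, the drawing and a short note on the start, and no number. The forecaster judged the start already well on its way, with H3 resting on Pd6 and the C3-H3 bond weakened, and concluded that little reorganisation was needed. C2 seemed to sit uneasily opposite the strongly donating phosphine, and turning it into part of an alkene donor promised to relieve some strain while H3 found a comfortable place opposite the weakly opposing chloride. The ester was taken to make the new alkene a better acceptor of electrons from the metal, and the aryl ring on C3 to bring conjugation into the new double bond, both helping the end form. Still, the forecaster weighed a carbon-hydrogen bond traded for a metal-hydride bond and a pi bond, with the agostic hold lost, and judged the step mildly uphill, with the barrier a little above that. An uphill step, the forecaster argued, meant a late saddle point resembling the hydride, with Pd6-H3 almost formed and C3-H3 heavily stretched.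

OrbMol v2 approximates ωB97M-V/def2-TZVPD; a small network taught at this level on similar steps corrected its electronic energies. How tall is the climb? The zero is the first minimum, in gas-phase electronic energy. The step crosses a barrier of 3.3 kcal/mol. A single starting conformer lies behind the barrier. The forecast of 6.0 kcal/mol for the barrier turned out 2.7 kcal/mol too high. The second minimum sits 1.8 kcal/mol below the first. On the end minus the start the forecaster named 4.0 kcal/mol, which is 5.8 kcal/mol too high. Electronic energies include no zero-point energy, while a hydrogen moves in this step.

How do the contacts on the metal move? Pd6-C3 is 2.32 Å at the outset and 2.26 Å at the top. Pd6-C2 is 2.03 Å at the outset, 2.14 Å at the top and 2.32 Å at the finish. At the outset C2-C3 is 1.49 Å, at the top 1.41 Å, at the finish 1.36 Å. Pd6-Cl1 is 2.31 Å at the outset, 2.36 Å at the top and 2.42 Å at the finish. Pd6-P4 reads 2.31 Å at the top, against 2.37 Å at the outset and 2.27 Å at the finish. Where does H3 stand at the top? At the outset C3-H3 is 1.20 Å, at the top 1.68 Å, and the guess of 1.55 Å for C3-H3 in the transition state was 0.13 Å too short. Pd6-H3 is 1.56 Å at the top and 1.52 Å at the finish, and the guess for Pd6-H3 in the transition structure, 1.60 Å, turned out 0.04 Å too long.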